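`C[C:1]1=[CH:2][C@@H:5](c2ccncc2)[O:9]1`

One group is exchanged, and nothing else: C5 carries a 4-pyridyl group in `C[C:1]1=[CH:2][C@@H:5](c2ccncc2)[O:9]1` and a (trimethylsilyl)methyl group in `C[Si](C)(C)C[C@H:5]1[CH:2]=[C:1](C)[O:9]1`. In both molecules C1, C2, C5 and O9 make up a four-membered ring, with a methyl group on C1 and a double bond between C1 and C2. The ring opens to `C[C:1](=[O:9])/[CH:2]=[CH:5]/c1ccncc1` and to `C[C:1](=[O:9])/[CH:2]=[CH:5]/C[Si](C)(C)C`. O9-C5 breaks, O9-C1 rises to a double bond, C2-C5 rises to a double bond, and C1-C2 drops to a single bond. The exchanged group sits directly on C5, an atom of the breaking bond.

What has to be known? Does a change on that carbon reach the barrier at all, and in which direction? Does the breaking bond stand at another point at the saddle point? Does the step end at another energy?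

A word on the numbers: energies are given in electronic energy at ωB97M-V/def2-TZVP//B3LYP-D3(BJ)/def2-SVP in the gas phase, unless something else is named, and a barrier is counted from the reactant at its lowest located minimum. Start with the barrier. Set side by side, from the 4-pyridyl member to the (trimethylsilyl)methyl member the barrier in electronic energy above the reactant at its lowest located minimum at ωB97M-V/def2-TZVP//B3LYP-D3(BJ)/def2-SVP in the gas phase goes down by 5.1 kcal/mol, from 23.8 kcal/mol to 18.7 kcal/mol.

That is the height of a pass, and a height alone says nothing about the structure at the top. A careful reader wants to see that structure in each member. The bond to examine there is O9-C5, the one on the carbon that carries the exchanged group. Its progress needs a measure: by bond order is meant the Wiberg bond order in the IAO basis, at B3LYP-D3(BJ)/def2-SVP. How far has O9-C5 gone at each transition state? The share of its change in bond order that O9-C5 has made at the transition state of the 4-pyridyl member, 47%, and that at the transition state of the (trimethylsilyl)methyl member, 48%, are about the same. Next comes the position of each saddle point on its path. The transition state is central in both members.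

Then the end of the step. Both open chains have a carbonyl group at C1 and a double bond between C2 and C5, with the exchanged group still on C5. What energy lies between the two sides of each reaction? The reaction energy in electronic energy between the separate, relaxed molecules of the two sides at ωB97M-V/def2-TZVP//B3LYP-D3(BJ)/def2-SVP in the gas phase for the 4-pyridyl member, -25.9 kcal/mol, and that for the (trimethylsilyl)methyl member, -25.5 kcal/mol, are about the same.

One doubt remains. How far does the difference in barrier hang on the method behind the energies? The barrier in electronic energy above the reactant at its lowest located minimum at B3LYP-D3(BJ)/def2-SVP in the gas phase for the 4-pyridyl member, 19.9 kcal/mol, is higher than that for the (trimethylsilyl)methyl member, 16.0 kcal/mol.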